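`[Pd+:6]<-1(<-[P:4](CCC[P:2]1(C)C)(C)C)[C@H:3]([CH2:1]c1ccc(Nc2scc(-c3cccc(OC)n3)n2)nc1)C(=O)OC`

Same on both sides: the ring closed through P2 and P4 on Pd6, the methyl ester on C3, and on C1 the pyridine with its amino-linked thiazole and methoxypyridine tail. The step in question: `[Pd+:6]<-1(<-[P:4](CCC[P:2]1(C)C)(C)C)[C@H:3]([CH2:1]c1ccc(Nc2scc(-c3cccc(OC)n3)n2)nc1)C(=O)OC>>[PdH+:6]<-1<-2(<-[CH:3](C(OC)=O)=[CH:1]2c2cnc(cc2)Nc2nc(-c3cccc(OC)n3)cs2)<-[P:2](C)(CCC[P:4]1(C)C)C`. As drawn, the step is a beta-hydride elimination at cationic palladium. In the drawing Pd6-H1 forms while C1-H1 breaks; C1 joins Pd6 as part of the bound alkene. OrbMol v2 (a neural network potential) produced both geometries and energies. In the starting complex Pd6 bears bis(dimethylphosphino)propane. The whole is a singly charged cation, computed without a counterion. At the start H1 and C1 are held by Pd6 in an agostic contact, which the drawing leaves out. On Pd6, C3 lies opposite P2 at the start and the former H1 opposite P4 at the end; rearranged forms were not computed.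

The forecaster, given the drawing, the kind of step and a note on the starting form, and no number, began from the agostic start: H1 already leaned into the open site on Pd6, so it pictured little reorganisation, mainly a short slide of H1 from C1 onto the metal while C1 swung in to complete the side-on alkene. It reasoned that the positive charge made Pd6 a good acceptor, which pointed to a strong contact and a low barrier. The tight, strongly donating chelate held the square plane together, but the new hydride had to sit opposite P4, and that counted against the product and pushed the saddle later. The ester on C3 strengthened that alkyl bond and left an electron-poor alkene that a cation holds only moderately, which it took to raise the barrier somewhat. The aromatic ring on C1 weakened the breaking bond and could carry some positive character, which pulled the other way. Summing up, it settled on a small barrier and a late, hydride-like saddle, with H1 almost settled on Pd6 and its bond to C1 largely gone.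

Now the calculation. OrbMol v2 approximates ωB97M-V/def2-TZVPD; a small network trained at that level on like steps corrected its electronic energies. Zero-point energy is missing from the electronic energies, and a hydrogen moves in this step. Energies are gas-phase electronic energy, counted from the starting minimum, if nothing else is said. The step climbs over a barrier that comes to 3.9 kcal/mol in electronic energy. A single initial conformer stands behind the barrier. For the barrier in electronic energy the forecast stood at 6.0 kcal/mol, 2.1 kcal/mol too high. The thermal side gives a barrier that comes to 2.8 kcal/mol in free energy (298 K, one atmosphere, Grimme's treatment of low modes). Thermal terms stem from the potential without the correction. End minus start comes to 0.7 kcal/mol in electronic energy, and the two count as level. The free energy of the step at 298 K comes to 1.0 kcal/mol.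

Follow the moving hydrogen next. C1-H1 moves from 1.21 Å at the outset to 1.71 Å at the top, and on C1-H1 at the transition state the forecaster named 1.52 Å, which is 0.19 Å too short. At the top Pd6-H1 is 1.59 Å, at the finish 1.57 Å; on Pd6-H1 in the transition structure the forecaster named 1.60 Å, which is 0.01 Å too long.

Then the carbon frame. Pd6-C1 is 2.31 Å at the outset and 2.31 Å at the top. At the top Pd6-C3 stands at 2.16 Å; it is 2.06 Å at the outset and 2.32 Å at the finish. At the outset C3-C1 is 1.49 Å, at the top 1.41 Å, at the finish 1.36 Å.

Last, the phosphorus arms and the finished alkene. Pd6-P4 moves from 2.26 Å at the outset to 2.33 Å at the top and to 2.36 Å at the finish. At the outset Pd6-P2 is 2.34 Å, at the top 2.28 Å, at the finish 2.24 Å. The angle P2-Pd6-H1 goes from 85° at the top to 74° at the finish. At the end the two groups on the bound alkene stand on opposite sides of the double bond.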